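`NC(=O)/[C:5](=[N:4]/[CH3:1])[NH2:9]`

Start with the ring of six atoms in which everything happens: H1, C1, N4, C5, N9 and H9. In the starting material `NC(=O)/[C:5](=[N:4]/[CH3:1])[NH2:9]` five of the links in that loop are ordinary bonds, and the gap that keeps it open lies between the two hydrogens. C1 is the methyl carbon on the imine nitrogen N4. C5 is the amidine carbon, which also carries the primary amide group, and N9 is the amino nitrogen on C5. The amide group stays as it is from one end to the other.

The products are `[H]/[N:9]=[C:5](\C(N)=O)[N:4]=[CH2:1]` and `[H][H]`. To get there, C1-H1 breaks and N9-H9 breaks, while H1-H9 forms and leaves as dihydrogen. The heavy-atom chain shifts its double bonds by one position. C1-N4 rises to a double bond, N4-C5 drops to a single bond, and C5-N9 rises to a double bond. What was a methyl imine with an amino group ends as a methylene imine with an imino group on C5.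

The drawings leave several things open. How high is the top of the path? Where along the bond changes does it lie? How do the three bonds to hydrogen stand partway up, and how do they stand at the far end?

Two conventions are needed for the walk along the path. On the energies, barriers are counted from the minimum at the reactant end of the path; unless something else is named they are given in electronic energy, in the gas phase, at B3LYP-D3(BJ)/def2-SVP. On the bonds, bond orders are Wiberg bond orders in the IAO basis.

The thing to watch on the way up is the pair of hydrogens, H1 on its carbon and H9 on its nitrogen, and the distance between them. In the calculation, 26% into the stretch of the path in which the bonds change, the electronic energy at B3LYP-D3(BJ)/def2-SVP in the gas phase stands at 50.3 kcal/mol above the minimum at the reactant end of the path; H1-H9 is 1.13 Å long (bond order 0.24), C1-H1 is 1.54 Å long (0.59), N9-H9 is 1.25 Å long (0.64).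

Next comes the top itself. How much energy does the molecule need to get there? The path's own answer is a barrier of 60.7 kcal/mol in electronic energy above the minimum at the reactant end of the path at B3LYP-D3(BJ)/def2-SVP in the gas phase. A single-point energy on the same geometries gives a barrier of 66.1 kcal/mol in electronic energy above the minimum at the reactant end of the path at ωB97M-V/def2-TZVP//B3LYP-D3(BJ)/def2-SVP in the gas phase.

Where does that summit lie among the bond changes? According to the computed path, the transition state comes at 47% of the stretch of the path in which the bonds change. As for its character, judged by how far the bond changes have come, the transition state is late. Is there any resting place along the way? On that, the path has a single stage.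

For a marker on each of the three bonds to hydrogen, the computed bond orders can be followed one at a time. For the bond at carbon, C1-H1 reaches half of its change at 33% of the stretch of the path in which the bonds change. For the bond at nitrogen, N9-H9 reaches half of its change at 37% of that stretch. For the bond between the two hydrogens, H1-H9 reaches half of its change at 41% of that stretch.

What remains is the far end of the stretch, where the question is whether the two hydrogens still have any hold on C1 and N9, and where the energy stands once they are a molecule of their own. There, 98% into the stretch of the path in which the bonds change, the electronic energy at B3LYP-D3(BJ)/def2-SVP in the gas phase stands at 50.1 kcal/mol above the minimum at the reactant end of the path; H1-H9 is 0.80 Å long (bond order 0.91), C1-H1 is 2.34 Å long (0.03), N9-H9 is 1.95 Å long (0.07).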